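What does the drawing itself give, before any calculation? The nitro member is drawn as `O=C1CC[N+:1](=[CH2:2])[N-:8]1.C[C:5]([N+](=O)[O-])=[CH2:7]>>C[C@:5]1([N+](=O)[O-])[CH2:2][N:1]2CCC(=O)[N:8]2[CH2:7]1`. On the dipole `[CH2:2]=[N+:1]1CCC(=O)[N-:8]1`, N1 carries the positive charge and is double-bonded to the methylene carbon C2, while N8 carries the negative charge next to the ring carbonyl group. On the alkene `[CH2:7]=[C:5](C)[N+](=O)[O-]`, C5 bears a methyl group and the nitro group, and C7 is a bare methylene end. The other member, `[CH2:7]=[C:5](C)C=O`, has a formyl group in place of the nitro group on the same C5. The dipole is common to both. C2-C5 forms and N8-C7 forms in the same step. The varied group sits directly on C5, an atom that gains a bond.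

What should a change on C5 do? The forecaster reasoned that the alkene would be the acceptor and the dipole the donor. It reasoned that the barrier would depend on how strongly the group on C5 would pull electron density out of the double bond. It expected the acceptor orbital to lie lower with the nitro group. It reasoned that the nitro group would spread charge at C5 over two oxygens and the formyl group over one. It expected the nitro member to have the lower barrier, and it guessed a figure for the gap.

Unless something else is named, an energy here is an electronic energy at ωB97M-V/def2-TZVP on geometries from B3LYP-D3(BJ)/def2-SVP in the gas phase and a barrier is counted from the separated molecules. The blind forecast that the nitro member would have the lower barrier holds: the barrier in electronic energy above the separated molecules at ωB97M-V/def2-TZVP//B3LYP-D3(BJ)/def2-SVP in the gas phase for the formyl member, 6.2 kcal/mol, is higher than that for the nitro member, 2.9 kcal/mol. As for the size of the gap, the blind forecast of 3.0 kcal/mol for the gap by which the nitro member would lie below the other, both barriers taken in electronic energy above the separated molecules at ωB97M-V/def2-TZVP//B3LYP-D3(BJ)/def2-SVP in the gas phase, came out 0.3 kcal/mol too small, which counts as a hit. What, then, separates the two members? The barrier in electronic energy above the separated molecules at ωB97M-V/def2-TZVP//B3LYP-D3(BJ)/def2-SVP in the gas phase of the nitro member lies 3.3 kcal/mol below that of the formyl member.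

That leaves the transition states, and each has to be inspected before anything is said about it. Bond orders are Wiberg bond orders in the IAO basis and charges are IAO charges, at B3LYP-D3(BJ)/def2-SVP. The varied group stands on C5. The bond to ask about now is C2-C5, and then its partner N8-C7. The two members are about the same in the C2-C5 distance, the N8-C7 distance, the charge on C2, the charge on N8 and the charge on C7, all at the transition state. Does the atom that carries the group itself differ? The charge on C5 at the transition state of the formyl member, -0.11 e, is more negative than that at the transition state of the nitro member, -0.04 e. How evenly do the two new bonds come along in each member? At the transition state of the nitro member, N8-C7 is further along than C2-C5, and at the transition state of the formyl member, N8-C7 is further along than C2-C5. Where on the path do these saddle points stand? The transition state is early in both members. And where does each step end? The reaction energy in electronic energy between the separate, relaxed molecules of the two sides at ωB97M-V/def2-TZVP//B3LYP-D3(BJ)/def2-SVP in the gas phase for the formyl member, -40.4 kcal/mol, is higher than that for the nitro member, -44.4 kcal/mol. One check remains, on the method behind the geometries: the barrier in electronic energy above the separated molecules at B3LYP-D3(BJ)/def2-SVP in the gas phase for the formyl member, 1.3 kcal/mol, is higher than that for the nitro member, -2.0 kcal/mol.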